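`CC/[CH:8]=[N+:4](\C)[CH2-:2].C[C:1](C)=[CH2:9]>>CC[C@H:8]1[N:4](C)[CH2:2][C:1](C)(C)[CH2:9]1`

`C[N+:4](=[CH2:8])[CH2-:2].C[C:1](C)=[CH2:9]>>C[N:4]1[CH2:8][CH2:9][C:1](C)(C)[CH2:2]1`

The two reactions shown share their class: either one, taken from left to right as drawn, is a 1,3-dipolar cycloaddition of an azomethine ylide to an alkene.

A single change separates the two structures: the ethyl member carries an ethyl group on C8, and the hydrogen member carries a hydrogen atom at that position. On the left-hand side of each reaction stand two molecules. One is the azomethine ylide, in which N4 bears a positive formal charge, a methyl group, a double bond to C8 and a single bond to C2, and C2 bears a negative formal charge. The other is the alkene, with a double bond between C9 and C1 and two methyl groups on C1. On the right-hand side stands one neutral molecule containing a saturated ring of five atoms: N4, C2, C1, C9 and C8. Two bonds form, C8-C9 and C2-C1, and these close the ring. C8-N4 drops to a single bond, C9-C1 drops to a single bond, and the formal charges on N4 and C2 are gone. The varied group stands directly on C8, an atom whose bonds change: on the left-hand side on the doubly bound carbon of the ylide, on the right-hand side on the ring carbon between N4 and C9.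

The four numbers rest on the structures optimised at B3LYP-D3(BJ)/def2-SVP; the reaction energies compared are electronic ones, for the gas phase; both reaction energies are defined alike: the difference between the separate, relaxed molecules of the two sides, with the left-hand side subtracted; lower means further towards the negative; at 1.0 kcal/mol or less apart, two reaction energies are too close to call.

The reaction energies at B3LYP-D3(BJ)/def2-SVP are -71.1 kcal/mol (the ethyl member) and -67.4 kcal/mol (the hydrogen member): a difference of 3.7 kcal/mol, and the ethyl member lies lower.

At ωB97M-V/def2-TZVP, -77.1 kcal/mol is computed as the reaction energy of the ethyl member, -71.9 kcal/mol as that of the hydrogen member; the difference comes to 5.2 kcal/mol, and the lower value belongs to the ethyl member.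

The difference, the hydrogen member's reaction energy less the ethyl member's, is itself a reaction energy: that of a formal exchange, the hydrogen member's reaction run forwards and the ethyl member's run backwards.

Between B3LYP-D3(BJ)/def2-SVP and ωB97M-V/def2-TZVP the shifts in reaction energy are -6.0 kcal/mol for the ethyl member, -4.5 kcal/mol for the hydrogen member; the difference reads +3.7 kcal/mol at B3LYP-D3(BJ)/def2-SVP and +5.2 kcal/mol at ωB97M-V/def2-TZVP and so changes by 1.5 kcal/mol.

The count for this class covers 603 pairs built from 487 reactions: one reaction energy shifts by 6.5 kcal/mol and a pair's difference by 0.8 kcal/mol (median sizes); in eight pairs out of ten the difference changes by 1.4 kcal/mol at most; ranking is possible at B3LYP-D3(BJ)/def2-SVP for 488 pairs: at ωB97M-V/def2-TZVP the ranking comes out the same in 442, opposite in 2, too close to call in 44; this pair is one of the pairs counted for the class.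

On a further pair from this class, the difference at ωB97M-V/def2-TZVP can be put equal to the one at B3LYP-D3(BJ)/def2-SVP, a rule that is off by 1.4 kcal/mol or less eight times out of ten; in 442 of the 488 ranked pairs the lower member stays the same; a difference changes by 0.8 kcal/mol in the median, a reaction energy on its own shifts by 6.5 kcal/mol: at least twice as much; the counts compare one setting with the other and give no verdict on either level.

This pair's own difference changes by 1.5 kcal/mol between the two settings, outside the rule's 1.4 kcal/mol; and the ethyl member keeps the lower reaction energy from B3LYP-D3(BJ)/def2-SVP to ωB97M-V/def2-TZVP.

How often such an estimate holds was counted on some computed cases of the class; for further cases it may hold less often.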